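Every bond, every ring and every substituent stays the same on both sides of this step, and start and end are drawn alike: `Cn1nnc(-c2c(F)cc(Cl)cc2-c2cnc(CNC(=O)[N:3](O)[CH:2]3[CH2:1][CH2:7][CH2:4][CH2:5][CH2:6]3)c(F)c2)n1`. Read it from the far end. A tetrazole ring bearing a methyl group sits on a benzene ring that also carries fluorine and chlorine, and that benzene ring joins a pyridine ring with its own fluorine. A methylene group leads from the pyridine into a urea, whose far nitrogen, N3, bears a hydroxyl and the saturated ring at C2. What moves? The step is a cyclohexane ring moving out of its chair. The atoms in motion run C2-C6-C5-C4-C7-C1, and the rest of the drawing is carried along. The origin of both geometries and energies is OrbMol v2, a neural network potential.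

The forecaster, given only the drawing and the motion, began from the bare ring, reasoning that a plain saturated carbocycle with a single substituent should take its energetics from cyclohexane itself. Leaving the chair, the forecaster argued, meant passing through a region where several ring torsions are forced towards eclipsing while angles widen, and that torsional cost was taken to dominate the barrier. The twist-boat was thought to keep some eclipsing and a weak flagpole-type contact. N3 was read as almost planar and as able to find a roomy pseudo-equatorial site in the twist-boat, adding little strain there. Its hydroxyl and carbonyl arms, however, were seen rubbing against the ring hydrogens at C1 and C6 in the chair, and the forecaster judged that flattening the torsions about C2 would relieve this crowding and trim both energies a little. The internal hydrogen bond between the hydroxyl and the urea carbonyl lay outside the ring and was expected to survive throughout, contributing almost nothing. The distant aryl, pyridine and tetrazole portion was treated as a spectator, provided it held its starting conformation.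

Where does the ring begin? The chair is the one in which N3 on C2 is equatorial. Where does it go? The ring sets out as a chair and finishes as a twist-boat. Numbers mean gas-phase electronic energy, measured from the starting minimum. The path from the start takes a climb of 10.7 kcal/mol to the saddle point. The barrier belongs to one starting conformer. How did the forecast fare? The forecast of 10.3 kcal/mol for the barrier was 0.4 kcal/mol too low. What about the end of the step? The end lies 5.8 kcal/mol above the start. The guess for the end minus the start, 5.5 kcal/mol, proved 0.3 kcal/mol too low. The twist-boat then faces a barrier of 4.9 kcal/mol for the way back. The potential imitates ωB97M-V in def2-TZVPD. How far does the ring pucker travel? The total pucker of the ring reads 0.59 Å in the transition structure, against 0.57 Å in the chair and 0.77 Å in the twist-boat. The inverted chair lies beyond this step and was not computed.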